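I start from the drawing: `[CH2:2]=[N+:4]=[N-:3].CN(C)C(=O)C[C:1]#[CH:7]>>CN(C)C(=O)C[C:1]1=[CH:7][N:3]=[N:4][CH2:2]1`.

The first thing the forecaster thought was that C2 should be the nucleophilic end of the diazo unit. The step drawn here, read from left to right, is a 1,3-dipolar cycloaddition of a diazo compound to an alkyne. Partner A is `[CH2:2]=[N+:4]=[N-:3]`, which bears C2, N3 and N4, and partner B is `[CH:7]#[C:1]CC(=O)N(C)C`, which bears C1 and C7.

I read the atoms for myself. C2 carries two hydrogens and is double-bonded to N4. N4 sits in the middle of the chain and bears the positive formal charge. N3 stands at the end of the chain and bears the negative formal charge. C1 is the inner alkyne carbon. It carries a methylene group, and that methylene carries the dimethylamide group. C7 is the outer alkyne carbon and carries one hydrogen. Two bonds form: C2-C1 and N3-C7. C2-N4 drops to a single bond. The product is a ring of five atoms: C1, C7, N3, N4 and C2. That ring has a double bond between C1 and C7 and a double bond between N3 and N4.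

Back to the forecast. The forecaster reasoned that a methylene between amide and alkyne would leave only a mild inductive pull. That pull should lower the barrier slightly and should leave the character of the step alone. The forecaster judged how high the barrier would stand. The forecaster argued that C2-C1 should be the shorter contact because the more nucleophilic terminus would form it. N3-C7 should be the longer contact. The forecaster guessed a separate distance for each. The forecaster reasoned that an alkyne should reach its transition state sooner than an alkene because little pyramidalization would be needed. The forecaster concluded that the transition state should be early.

Now the calculation, one thing at a time. The path runs in one stage. I commit to the geometry before I touch any energy. The optimised structure carries a single imaginary frequency of 478i cm-1.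

I take the carbon-carbon contact next. The structure has C2-C1 measuring 2.22 Å at the transition state. The forecast of 2.25 Å for C2-C1 proved 0.03 Å too long, which counts as a hit.

The nitrogen-carbon contact is my next stop. Here the structure shows N3-C7 measuring 2.34 Å. The forecast of 2.52 Å for N3-C7 proved 0.18 Å too long.

Where do these contacts end up? The finished ring has C2-C1 measuring 1.49 Å at the product end of the path and N3-C7 measuring 1.43 Å.

I want to see the motion across the barrier as well. C2-C1 makes up 67% of the stretching of the two forming bonds in the imaginary mode, and N3-C7 makes up 33% of the stretching of the two forming bonds in the imaginary mode.

Lengths alone leave me short of a measure of bonding. I move to bond orders. By bond order is meant the Wiberg bond order in the IAO basis, by charge the IAO charge, at B3LYP-D3(BJ)/def2-SVP. The transition state shows a bond order of 0.32 for C2-C1 at the transition state and a bond order of 0.26 for N3-C7. Among the bonds already present, I note a bond order of 1.32 for C2-N4, a bond order of 2.56 for C1-C7 and a bond order of 2.30 for N4-N3.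

I put the forming pair on a scale from reactant to product. C2-C1 has covered 31% of the way to its product bond order. N3-C7 has covered 23% of the way to its product bond order. The two forming bonds have made 27% of their change in bond order on average. The calculation also reports a synchronicity of 0.85 at the transition state. That brings me to the look of the whole structure: the blind forecast that the transition state would be early holds: this is an early transition state.

Does charge move between the partners at this point? Partner A has given up 0.11 e of charge at the transition state, and partner B has taken up 0.11 e of charge at the transition state.

The orbitals belong beside that. Partner A has the HOMO of partner A at -6.1 eV at B3LYP-D3(BJ)/def2-SVP and the LUMO of partner A at -1.4 eV at B3LYP-D3(BJ)/def2-SVP. Partner B has the HOMO of partner B at -6.7 eV at B3LYP-D3(BJ)/def2-SVP and the LUMO of partner B at 0.3 eV at B3LYP-D3(BJ)/def2-SVP. The gap from the HOMO of partner A to the LUMO of partner B at B3LYP-D3(BJ)/def2-SVP, 6.5 eV, is larger than the gap from the HOMO of partner B to the LUMO of partner A at B3LYP-D3(BJ)/def2-SVP, 5.3 eV.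

Now I let the energies in. Unless something else is named, an energy here is an electronic energy at ωB97M-V/def2-TZVP on geometries from B3LYP-D3(BJ)/def2-SVP in the gas phase and a barrier is counted from the separated molecules.

I begin with the cost of bending each partner into its transition-state shape. The electronic distortion energy of partner A at B3LYP-D3(BJ)/def2-SVP in the gas phase, 16.8 kcal/mol, is larger than that of partner B, 10.9 kcal/mol. Against that cost stands an electronic interaction energy of -16.3 kcal/mol between the two distorted partners at the transition state at B3LYP-D3(BJ)/def2-SVP in the gas phase. The 16.8 kcal/mol of electronic energy to distort partner A, the 10.9 kcal/mol of electronic energy to distort partner B and the electronic interaction energy of -16.3 kcal/mol between them add up to the barrier of 11.4 kcal/mol in electronic energy above the separated molecules at B3LYP-D3(BJ)/def2-SVP in the gas phase.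

I look at the far end of the step next. For the passage from the two molecules to the ring, the calculation has a reaction energy that comes to -57.0 kcal/mol in electronic energy between the separate, relaxed molecules of the two sides at ωB97M-V/def2-TZVP//B3LYP-D3(BJ)/def2-SVP in the gas phase.

One question remains, and it is the climb itself. Here the calculation arrives at a barrier that comes to 15.2 kcal/mol in electronic energy above the separated molecules at ωB97M-V/def2-TZVP//B3LYP-D3(BJ)/def2-SVP in the gas phase. The blind forecast of 14.0 kcal/mol for the barrier in electronic energy above the separated molecules at ωB97M-V/def2-TZVP//B3LYP-D3(BJ)/def2-SVP in the gas phase proved 1.2 kcal/mol too low, which counts as a hit.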